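`C[C:9](=[O:4])[O:7][CH2:5][CH2:6]c1ccccn1`

An acetate ester group sits on C5: O7 links the methylene carbon C5 to the carbonyl carbon C9, and C9 also carries the carbonyl oxygen O4 and a methyl group. Next to C5 stands C6, a second methylene carbon, which bears H6 and a pyridine ring attached through the ring carbon beside the nitrogen.

The reaction as drawn is `C[C:9](=[O:4])[O:7][CH2:5][CH2:6]c1ccccn1>>C[C:9]([OH:4])=[O:7].c1ccc([CH:6]=[CH2:5])nc1`. H6-O4 forms, and H6-C6 and C5-O7 break. In the drawing, C6-C5 rises to a double bond, O7-C9 rises to a double bond, and C9-O4 drops to a single bond.

As drawn, from left to right, this step is an ester pyrolysis (syn elimination of an acid from a carboxylic or carbonic ester).

The forecaster reasoned that O4 would reach over to H6 while C5-O7 was breaking. It reasoned that no intermediate was plausible. The forecaster expected the cyclic arrangement to let bond breaking and bond forming compensate each other, so the path should run through a single transition state.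

The forecaster thought the pyridine ring on C6 would help in two ways. The ring should stabilize the developing double bond between C5 and C6 by conjugation. Its nitrogen should also stabilize any partial negative charge on C6 as H6 moved. Both effects should lower the barrier below that of an unsubstituted ester.

Carbanion-like character on C6 should let the hydrogen transfer run ahead of the carbon-oxygen cleavage, so H6-O4 should change before C5-O7. With fairly balanced bond changes, the transition state should sit near the middle of the path.

In the calculation, the level is B3LYP-D3(BJ)/def2-SVP in the gas phase and the energies are given in electronic energy, unless something else is named; a barrier is counted from the minimum at the reactant end of the path. By bond order is meant the Wiberg bond order in the IAO basis, by charge the IAO charge.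

How many stages does the path have? The blind forecast that the path would run in one stage holds: the path has a single stage.

Where does the transition state lie? The transition state comes at 45% of the stretch of the path in which the bonds change. The atoms to read there are H6, O4, C6, C5 and O7. 45% into the stretch of the path in which the bonds change, the electronic energy at B3LYP-D3(BJ)/def2-SVP in the gas phase stands at 42.3 kcal/mol above the minimum at the reactant end of the path; H6-O4 is 1.19 Å long (bond order 0.46), H6-C6 is 1.43 Å long (0.36), C5-O7 is 1.80 Å long (0.51).

How do H6-C6 and C5-O7 compare at the transition state? At the transition state, C5-O7 is less advanced than H6-C6. The blind forecast that the transition state would be central holds: the three forming and breaking bonds have made 55% of their change in bond order at the transition state, on average: by that measure (under 40% early, over 60% late) it is central; where it lies on the way, in per cent of the stretch, is another measure.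

In which sequence do H6-O4 and C5-O7 change? The blind forecast that H6-O4 would change before C5-O7 along the path has the numbers leaning for it: the bond orders put H6-O4 ahead in the share of its change made at the transition state, though it does not lead by enough on every measure for a firm call.

How high is the climb? The calculation gives a barrier of 47.0 kcal/mol in electronic energy above the minimum at the reactant end of the path at ωB97M-V/def2-TZVP//B3LYP-D3(BJ)/def2-SVP in the gas phase. The path itself has a barrier of 42.3 kcal/mol in electronic energy above the minimum at the reactant end of the path at B3LYP-D3(BJ)/def2-SVP in the gas phase. The blind forecast of 41.0 kcal/mol for the barrier in electronic energy above the minimum at the reactant end of the path at B3LYP-D3(BJ)/def2-SVP in the gas phase was 1.3 kcal/mol too low, which counts as a hit.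

Next, the three bonds H6-O4, H6-C6 and C5-O7 come up once more. 98% into the stretch of the path in which the bonds change, the electronic energy at B3LYP-D3(BJ)/def2-SVP in the gas phase stands at 23.0 kcal/mol above the minimum at the reactant end of the path; H6-O4 is 0.98 Å long (bond order 0.78), H6-C6 is 1.94 Å long (0.05), C5-O7 is 2.26 Å long (0.08).

The point at 98% of that stretch is not the path's end: its energy stands 12.1 kcal/mol above the minimum at the product end of the path. The step carries a reaction energy of 10.9 kcal/mol in electronic energy between the minima at the two ends of the path at B3LYP-D3(BJ)/def2-SVP in the gas phase.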